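Two molecules are drawn, `[H]/N=C(/N)[N+:7](C)([CH3:2])[O-:1]` and `C[N+:7]([CH3:2])([O-:1])C(O)O`. Each has a positively charged nitrogen, N7, that carries an oxide oxygen O1, two methyl groups and a third carbon group. One methyl carbon, C2, moves from N7 to O1: C2-O1 forms and C2-N7 breaks. The product has a neutral nitrogen, and the oxygen on it now bears the methyl group.

What differs is that third group. It is a carbamimidoyl group in one member and a dihydroxymethyl group in the other, and it sits directly on N7, the atom from which C2 departs. The carbamimidoyl group has a trigonal carbon with an imine nitrogen and an amino nitrogen. The dihydroxymethyl group has a tetrahedral carbon with two hydroxyl groups.

What should that change do to the barrier? The forecaster reasoned that N7 would have no lone pair to share in the reactant. It pictured a transition state in which electron density would build on N7. The forecaster reasoned that the carbamimidoyl group would spread that density over its carbon-nitrogen double bond. The forecaster thought that the dihydroxymethyl group would offer only weaker stabilisation. It expected the hydroxyl groups to tighten the reactant by reaching O1. The forecaster expected the carbamimidoyl member to have the lower barrier, and it guessed how wide the gap would be.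

Barriers are counted from the minimum at the reactant end of the path; unless something else is named they are given in electronic energy, in the gas phase, at ωB97M-V/def2-TZVP//B3LYP-D3(BJ)/def2-SVP. On the order of the two members, the blind forecast that the carbamimidoyl member would have the lower barrier holds: the barrier in electronic energy above the minimum at the reactant end of the path at ωB97M-V/def2-TZVP//B3LYP-D3(BJ)/def2-SVP in the gas phase for the dihydroxymethyl member, 60.5 kcal/mol, is higher than that for the carbamimidoyl member, 58.3 kcal/mol. The blind forecast of 4.0 kcal/mol for the gap by which the carbamimidoyl member would lie below the other, both barriers taken in electronic energy above the minimum at the reactant end of the path at ωB97M-V/def2-TZVP//B3LYP-D3(BJ)/def2-SVP in the gas phase, came out 1.8 kcal/mol too large, which counts as a hit.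

Going from one group on N7 to the other, the barrier in electronic energy above the minimum at the reactant end of the path at ωB97M-V/def2-TZVP//B3LYP-D3(BJ)/def2-SVP in the gas phase of the carbamimidoyl member lies 2.2 kcal/mol below that of the dihydroxymethyl member.

The bond orders are of Wiberg's kind, in the IAO basis, at B3LYP-D3(BJ)/def2-SVP. The group on N7 stands right beside the bond that breaks, and the bond to ask about next is C2-N7. How far has it come at each transition state? The share of its change in bond order that C2-N7 has made at the transition state of the dihydroxymethyl member, 42%, is smaller than that at the transition state of the carbamimidoyl member, 48%.

What of C2-O1, the bond that forms on the oxygen, and of the evenness of the two changes? The two members are about the same in the mean share of their change in bond order that the two forming and breaking bonds have made, the share of its change in bond order that C2-O1 has made and the synchronicity, all at the transition state.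

Where does the step end for each member? Each path arrives at the neutral product with C2 on O1. The reaction energy in electronic energy between the minima at the two ends of the path at ωB97M-V/def2-TZVP//B3LYP-D3(BJ)/def2-SVP in the gas phase for the dihydroxymethyl member, -15.4 kcal/mol, is lower than that for the carbamimidoyl member, -13.7 kcal/mol.

One more pair of barriers stands beside these for comparison. One is a barrier for the carbamimidoyl member of 57.0 kcal/mol in electronic energy above the minimum at the reactant end of the path at B3LYP-D3(BJ)/def2-SVP in the gas phase. The other is a barrier for the dihydroxymethyl member of 58.0 kcal/mol in electronic energy above the minimum at the reactant end of the path at B3LYP-D3(BJ)/def2-SVP in the gas phase.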